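Begin with the drawn structures. The acetyl(methyl)amino member reacts as `CC(=O)N(C)[C@H]1C[C@@:1]2(C)[N:7]=[CH:5][C@@H:8]1[N:2]=[N:3]2>>CC(=O)N(C)[C@H]1C[C:1](C)=[N:7][CH:5]=[CH:8]1.[N:2]#[N:3]`, and the hydrogen member starts from `C[C@@:1]12CC[C@@H:8]([CH:5]=[N:7]1)[N:2]=[N:3]2`. In both reactants, C1 carries a methyl group and is bonded to N3, N7 and a ring methylene. C8 carries a hydrogen and is bonded to N2, C5 and a ring carbon.

Which bonds must change? C1-N3 and N2-C8 break, and the two bridge nitrogens leave as dinitrogen. C1-N7 rises to a double bond, C8-C5 rises to a double bond, N2-N3 rises to a triple bond, and C5-N7 drops to a single bond. The ring that stays behind in the acetyl(methyl)amino member is `CC(=O)N(C)[C@@H]1C=CN=C(C)C1`.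

Where does the one change sit? The ring carbon next to C8 bears the acetyl(methyl)amino group in one member and a hydrogen in the other. No bond to that carbon changes in the drawing.

What would one expect from the structures? The forecaster mistakenly pictured the amide pressed against the azo bridge in the rigid reactant, though the drawn amide lies on the side of the C5-N7 bridge instead. It expected the opening cage to release part of that supposed pressure, and it expected a lower barrier for the acetyl(methyl)amino member. It judged the electronic influence of the group to be small and roughly neutral. The forecaster expected the gap to be slight, with the group one atom removed from the bond that breaks.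

For what the calculation gives, the level is ωB97M-V/def2-TZVP//B3LYP-D3(BJ)/def2-SVP in the gas phase and the energies are given in electronic energy, unless something else is named; a barrier is counted from the reactant at its lowest located minimum. Now the two barriers. The blind forecast that the acetyl(methyl)amino member would have the lower barrier holds: the barrier in electronic energy above the reactant at its lowest located minimum at ωB97M-V/def2-TZVP//B3LYP-D3(BJ)/def2-SVP in the gas phase for the acetyl(methyl)amino member, 9.6 kcal/mol, is lower than that for the hydrogen member, 10.8 kcal/mol. In the calculation, the barrier in electronic energy above the reactant at its lowest located minimum at ωB97M-V/def2-TZVP//B3LYP-D3(BJ)/def2-SVP in the gas phase of the acetyl(methyl)amino member lies 1.2 kcal/mol below that of the hydrogen member. As to the size of that gap, the blind forecast of 1.5 kcal/mol for the gap by which the acetyl(methyl)amino member would lie below the other, both barriers taken in electronic energy above the reactant at its lowest located minimum at ωB97M-V/def2-TZVP//B3LYP-D3(BJ)/def2-SVP in the gas phase, came out 0.3 kcal/mol too large, which counts as a hit.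

What do the two transition states look like? The group stands beside C8. The bond to ask about is N2-C8, and then C1-N3. By bond order is meant the Wiberg bond order in the IAO basis, at B3LYP-D3(BJ)/def2-SVP. For these two distances, C1-N3 at the transition state of the acetyl(methyl)amino member, 1.81 Å, and N2-C8, 1.83 Å, are about the same. C1-N3 at the transition state of the hydrogen member, 1.81 Å, and N2-C8, 1.84 Å, are about the same.

How evenly do the two bonds go in each member? At the transition state of the acetyl(methyl)amino member, N2-C8 and C1-N3 are about equally far along, and at the transition state of the hydrogen member, N2-C8 and C1-N3 are about equally far along. Set side by side, the two members are about the same in the C1-N3 distance, the N2-C8 distance, the share of its change in bond order that C1-N3 has made and the share of its change in bond order that N2-C8 has made, all at the transition state. Along the path, the transition state is early in both members.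

Where does the step end? The reaction energy in electronic energy between the separate, relaxed molecules of the two sides at ωB97M-V/def2-TZVP//B3LYP-D3(BJ)/def2-SVP in the gas phase for the hydrogen member, -34.3 kcal/mol, is higher than that for the acetyl(methyl)amino member, -37.2 kcal/mol.

One question remains: how do the barriers read at the geometry's own level? There, the barrier in electronic energy above the reactant at its lowest located minimum at B3LYP-D3(BJ)/def2-SVP in the gas phase for the hydrogen member, 7.1 kcal/mol, and that for the acetyl(methyl)amino member, 6.5 kcal/mol, are about the same.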